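Which bonds change in `[CH2:5]=[CH:8][CH:2]=[CH2:6].C1CC[C:3](=[S:1])CC1>>C1CC[C:3]2(CC1)[CH2:5][CH:8]=[CH:2][CH2:6][S:1]2`, and how high is the barrier of this step?

The step drawn here, read from left to right, is a hetero-Diels-Alder reaction of a diene with a thiocarbonyl compound. Two bonds have to be made, C5-C3 and C6-S1, and no bond breaks outright. The diene `[CH2:5]=[CH:8][CH:2]=[CH2:6]` is an open chain of four carbons: C5-C8 and C2-C6 are its double bonds, and C8-C2 is the single bond between them. Its ends, C5 and C6, are methylene ends with two hydrogens each, and no substituent sits on the chain. The thiocarbonyl compound `[S:1]=[C:3]1CCCCC1` is a ring of six carbons in which C3 carries a double bond to S1; C3 has two ring methylene groups as neighbours, and S1 bears nothing else. In the step, C3-S1 drops to a single bond, C5-C8 and C2-C6 each drop to a single bond, and C8-C2 rises to a double bond. New in the product `[CH:2]1=[CH:8][CH2:5][C:3]2(CCCCC2)[S:1][CH2:6]1` is a six-membered ring of S1, C3, C5, C8, C2 and C6. C3 now bears S1, C5 and its two ring methylene groups, as a spiro centre shared by both rings, and S1 links C3 to C6.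

In the steps of this class two molecules meet at the saddle point; either barrier is a height above the separated molecules; energies, harmonic frequencies and geometries are from B3LYP-D3(BJ)/def2-SVP, gas phase. The energy that vibrations keep at absolute zero, the zero-point energy, differs between starting point and saddle point: that difference is added to the electronic barrier. This step's barrier: 7.7 kcal/mol in electronic energy, 9.4 kcal/mol with zero-point energy; the correction is +1.7 kcal/mol. The corrections of 148 counted steps of the class have a median of +1.4 kcal/mol; four fifths lie from +0.9 kcal/mol to +1.8 kcal/mol; the step told here lies inside that range. Add 1.4 kcal/mol to a further step's electronic barrier to estimate its barrier with zero-point energy; of the class's counted steps at least four in five lay within the margin, 0.5 kcal/mol. Tried on this step: 7.7 kcal/mol and 1.4 kcal/mol add up to 9.1 kcal/mol; the calculation gives 9.4 kcal/mol: 0.3 kcal/mol off, inside the margin.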